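How does this step run, and how high is its barrier: `O=[N+]([O-])c1ccc([N:3]=[N+:1]=[N-:2])cc1.C[C:7]#[C:9]c1ccoc1>>C[c:7]1[n:2][n:1][n:3](-c2ccc([N+](=O)[O-])cc2)[c:9]1-c1ccoc1`?

The forecaster thought that an aryl azide and an unactivated alkyne should react slowly. It reasoned that neither partner was strongly polarized and that both linear fragments would have to bend before the orbitals could overlap well.

The step drawn here, read from left to right, is a 1,3-dipolar cycloaddition of an azide to an alkyne.

Partner A is `[N-:2]=[N+:1]=[N:3]c1ccc([N+](=O)[O-])cc1`, which bears N1, N2 and N3, and partner B is `C[C:7]#[C:9]c1ccoc1`, which bears C7 and C9. In the drawing, the nitrophenyl ring stands on N3, the furan ring on C9 and the methyl group on C7. Two bonds form, N3-C9 and N2-C7. The product holds a five-membered ring with three nitrogens and two carbons.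

The forecaster reasoned that the nitro group made the azide electron poor and that the furan and methyl groups donated modestly. It expected donation from the alkyne into the azide to dominate. The forecaster judged N2 the more electrophilic end, and it expected the bond to N2 to run a little ahead. The furan ring next to the aryl ring should make N3-C9 the longer bond at the transition state, with N2-C7 the shorter one. The forecaster reasoned that the contact between those two rings would push the barrier up. It concluded that the transition state would be central, neither early nor late.

Now to the calculation, and to the shape of the path. The path runs in one stage. The saddle point on that path has a single imaginary frequency of 377i cm-1.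

Its optimised structure has N3-C9 measuring 2.35 Å at the transition state. The forecast of 2.33 Å for N3-C9 proved 0.02 Å too short, which counts as a hit.

The other forming bond comes in with N2-C7 measuring 2.06 Å. The forecast of 2.17 Å for N2-C7 proved 0.11 Å too long, which counts as a hit.

For comparison, the finished ring has N3-C9 measuring 1.38 Å at the product end of the path and N2-C7 measuring 1.37 Å.

Distances are one measure of progress, and electron sharing is another. By bond order is meant the Wiberg bond order in the IAO basis, by charge the IAO charge, at B3LYP-D3(BJ)/def2-SVP. Here, the bond order of N2-C7 at the transition state, 0.35, is larger than that of N3-C9, 0.20. Set against the finished bonds, N3-C9 has covered 17% of the way to its product bond order at the transition state, and N2-C7 has covered 27% of the way to its product bond order. On average the two forming bonds stand at 22% of their change in bond order.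

The blind forecast that the transition state would be central does not hold: the transition state is early.

Energies come next. What follows is electronic energy at ωB97M-V/def2-TZVP on geometries from B3LYP-D3(BJ)/def2-SVP in the gas phase, with each barrier counted from the complex of the two partners, wherever nothing else is named.

Reaching the saddle point takes 20.9 kcal/mol of electronic energy to distort partner A into its transition-state shape at B3LYP-D3(BJ)/def2-SVP in the gas phase and 9.7 kcal/mol of electronic energy to distort partner B into its transition-state shape at B3LYP-D3(BJ)/def2-SVP in the gas phase. Against that stands an electronic interaction energy of -17.6 kcal/mol between the two distorted partners at the transition state at B3LYP-D3(BJ)/def2-SVP in the gas phase.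

The path as a whole shows a -60.4 kcal/mol reaction energy at ωB97M-V/def2-TZVP//B3LYP-D3(BJ)/def2-SVP in the gas phase, in electronic energy, between the minima at the two ends of the path.

A second starting point appears with the separated molecules, and there the calculation gives a 12.9 kcal/mol barrier at B3LYP-D3(BJ)/def2-SVP in the gas phase, in electronic energy, above the separated molecules.

For the question you asked, the answer is a 27.3 kcal/mol barrier at ωB97M-V/def2-TZVP//B3LYP-D3(BJ)/def2-SVP in the gas phase, in electronic energy, above the complex of the two partners. The blind forecast of 27.5 kcal/mol for the barrier in electronic energy above the complex of the two partners at ωB97M-V/def2-TZVP//B3LYP-D3(BJ)/def2-SVP in the gas phase proved 0.2 kcal/mol too high, which counts as a hit.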